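Which bonds have to be made and broken, between which labelled atoms, and what sits at each reacting atom in the reaction `COc1ccc([C:1]#[N+:4][CH2-:8])cc1.CS[C:3]#[CH:9]>>COc1ccc([C:1]2=[N:4][CH2:8][C:3](SC)=[CH:9]2)cc1`?

As drawn, from left to right, this step is a 1,3-dipolar cycloaddition of a nitrile ylide to an alkyne.

Two bonds have to be made, C1-C9 and C8-C3, and none has to be broken as drawn. C9-C3 drops from a triple bond to a double bond.

The nitrile ylide `COc1ccc([C:1]#[N+:4][CH2-:8])cc1` supplies a chain of three atoms: C1, N4 and C8. C1 carries an aryl ring, a benzene ring with a methoxy group para to C1, and is joined to N4 by a triple bond. N4 bears the formal positive charge and is singly bonded to C8. C8, the end of the chain, bears two hydrogens and the formal negative charge.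

The alkyne `CS[C:3]#[CH:9]` supplies two carbons, C3 and C9, joined by a triple bond. C3 bears a methylthio group, attached through sulfur, and C9 bears one hydrogen.

The drawn pairing joins the aryl-bearing C1 to the hydrogen-bearing C9, and the methylene carbon C8 to the sulfur-bearing C3. The methoxy group, the benzene ring and the methyl group on sulfur take part in no bond change as drawn.

The product `COc1ccc([C:1]2=[N:4][CH2:8][C:3](SC)=[CH:9]2)cc1` holds a new five-membered ring of C1, N4, C8, C3 and C9, and it carries no formal charge. In this ring C1 bears the aryl ring and a double bond to N4, C8 is a methylene group, C3 bears the methylthio group and a double bond to C9, and C9 bears its hydrogen.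

B3LYP-D3(BJ)/def2-SVP for energies, geometries and harmonic frequencies alike, ideal gases at 298.15 K and 1 atm each; in this class two molecules meet at the saddle point, and barriers count from the separated molecules.

A Gibbs free energy of activation adds to the electronic barrier the changes in zero-point energy, thermal enthalpy and, times minus the temperature, entropy.

2.0 kcal/mol in electronic energy, 13.7 kcal/mol in free energy: a correction of +11.7 kcal/mol.

By itself the entropy term is +11.2 kcal/mol: two molecules that moved freely are one unit at the saddle point, and that motion is now vibration.

Over 31 counted reactions of the class: a median of +12.4 kcal/mol, +11.3 kcal/mol to +13.9 kcal/mol for four in five; here it lies inside that range.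

What to try on a further reaction of the class: add 12.4 kcal/mol, allow a margin of 1.5 kcal/mol; at least four cases in five stayed inside that.

Here: 14.4 kcal/mol by the sum, 13.7 kcal/mol by the calculation: 0.7 kcal/mol apart, inside the margin.

How often such an estimate holds was counted on some computed cases of the class; for further cases it may hold less often.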